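On the left of `N#CC/C=[C:2]1/[CH2:8][C:5](=O)[O:1]1>>N#CCC=[C:2]=[CH2:8].O=[C:5]=[O:1]`, C2 bears an exocyclic carbon-carbon double bond, C5 bears a carbonyl oxygen, and a cyanomethyl group sits on the alkene carbon outside the ring, next to C2. As drawn, from left to right, this step is a loss of carbon dioxide from a 4-alkylidene beta-lactone to an allene. The reactant `N#CC/C=[C:2]1/[CH2:8][C:5](=O)[O:1]1` is a single molecule built on a ring of four atoms, three of them carbon and one oxygen. The product side holds two molecules: the allene `[CH2:8]=[C:2]=CCC#N` and carbon dioxide `O=[C:5]=[O:1]`. C8 is a methylene carbon with two hydrogens, and C2 carries no hydrogen. Two bonds of the ring break: C8-C5 and O1-C2. The product side has no bond between atoms that are unbonded on the reactant side. C8-C2 rises to a double bond. C2 is the central carbon of the allene, and C8 is its methylene end. C5-O1 rises to a double bond in the same step. Carbon dioxide consists of C5, O1 and the carbonyl oxygen on C5. Both reaction energies are taken between the separate, relaxed molecules of the two sides, the reactant side's energy being taken off the product side's; in this class one molecule becomes two; the geometries, the harmonic frequencies and the energies all come from one level, B3LYP-D3(BJ)/def2-SVP in the gas phase; each species counts as an ideal gas at 1 atm, 298.15 K. This step has an electronic reaction energy of 1.1 kcal/mol; in free energy it stands at -12.8 kcal/mol: a correction of -13.9 kcal/mol. One molecule ends as two, so vibration has turned into free motion: the entropy term alone comes to -11.8 kcal/mol; beside the entropy term stands -2.1 kcal/mol of zero-point energy and thermal enthalpy. Across all classes, over 8,144 computed steps in which one molecule becomes two (none larger than 24 non-hydrogen atoms), the correction has a median of -15.1 kcal/mol, and four in five lie between -17.1 kcal/mol and -13.3 kcal/mol; where no class is known, take 15.1 kcal/mol off the electronic reaction energy and keep a margin of 2.0 kcal/mol. The margin is too narrow for some kinds of splitting, though, which take off about 18 kcal/mol. -14.1 kcal/mol is the median correction of 60 counted steps of this one class; four in five of them lie from -14.3 kcal/mol to -13.6 kcal/mol; this step lies inside that range. The class's rule gives a further step's reaction energy in free energy as its electronic reaction energy less 14.1 kcal/mol, give or take 0.5 kcal/mol, that range's farthest reach from its median; neither margin says how accurate a reaction energy is at this level: each measures the spread of the correction. On this step the coarser rule gives -14.0 kcal/mol against -12.8 kcal/mol computed: 1.2 kcal/mol apart, inside the coarser rule's margin of 2.0 kcal/mol. The class's rule yields 1.1 kcal/mol less 14.1 kcal/mol, that is -13.0 kcal/mol, and leaves 0.2 kcal/mol to the computed -12.8 kcal/mol: inside the class's margin of 0.5 kcal/mol; the nearer estimate is the class's.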